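`CCOC(=O)C[C:9]#[CH:7].C[S:3][OH:4]`

Two new bonds are needed, C7-H4 and C9-S3, and one old bond, O4-H4, has to break in the reaction `CCOC(=O)C[C:9]#[CH:7].C[S:3][OH:4]>>CCOC(=O)C[C:9](=[CH2:7])[S@:3](C)=[O:4]`. C7 is the terminal carbon of the alkyne and C9 its inner carbon, which carries the methylene group next to the ester group. S3 carries a methyl group and the oxygen O4, and H4 is bonded to O4. In the product S3 is bonded to C9 and keeps O4 as the sulfoxide oxygen, while the former H4 is bonded to C7. The step drawn here, read from left to right, is a syn addition of a sulfenic acid to an alkyne over five centres, giving the vinyl sulfoxide.

How high is the saddle point between these two ends? Does the answer stay one number when zero-point energy, enthalpy and free energy take the place of the electronic energy? What do the treatment of low modes and the standard state do to it? And where does the step lead?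

What follows is electronic energy at ωB97M-V/def2-TZVP on geometries from B3LYP-D3(BJ)/def2-SVP in the gas phase, with each barrier counted from the separated molecules, wherever nothing else is named. In the calculation, the saddle point of the step carries a 10.5 kcal/mol barrier at ωB97M-V/def2-TZVP//B3LYP-D3(BJ)/def2-SVP in the gas phase, in electronic energy, above the separated molecules. With the zero-point term included, the step has a 9.6 kcal/mol barrier at ωB97M-V/def2-TZVP//B3LYP-D3(BJ)/def2-SVP in the gas phase, in electronic energy with zero-point energy, above the separated molecules. Enthalpy comes next, with an 8.7 kcal/mol barrier at ωB97M-V/def2-TZVP//B3LYP-D3(BJ)/def2-SVP in the gas phase, in enthalpy, above the separated molecules. Free energy then gives the saddle point a 22.8 kcal/mol barrier at ωB97M-V/def2-TZVP//B3LYP-D3(BJ)/def2-SVP in the gas phase, in free energy (harmonic, 1 atm), above the separated molecules.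

The treatment of low modes after Grimme gives each vibration an entropy between that of a harmonic oscillator and that of a free rotor, closer to the rotor the softer the vibration, and leaves zero-point energy and enthalpy harmonic. With that treatment the step has a 23.1 kcal/mol barrier at ωB97M-V/def2-TZVP//B3LYP-D3(BJ)/def2-SVP in the gas phase, in free energy (low modes after Grimme, 1 atm), above the separated molecules.

Changing the standard state, the calculation arrives at a 20.9 kcal/mol barrier at ωB97M-V/def2-TZVP//B3LYP-D3(BJ)/def2-SVP in the gas phase, in free energy (harmonic, 1 M), above the separated molecules. The low-mode treatment at that standard state gives a 21.2 kcal/mol barrier at ωB97M-V/def2-TZVP//B3LYP-D3(BJ)/def2-SVP in the gas phase, in free energy (low modes after Grimme, 1 M), above the separated molecules.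

What remains is where the step leads: the vinyl sulfoxide `[CH2:7]=[C:9](CC(=O)OCC)[S@:3](C)=[O:4]`, in which C9 carries S3 and C7 carries the former H4. The step has a reaction energy of -25.3 kcal/mol at ωB97M-V/def2-TZVP//B3LYP-D3(BJ)/def2-SVP in the gas phase, in electronic energy, between the minima at the two ends of the path. The path shows a reaction energy of -18.2 kcal/mol at B3LYP-D3(BJ)/def2-SVP in the gas phase, in electronic energy, between the minima at the two ends of the path.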